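Bonds to make, bonds to break: read them off the labels in `C[CH:4]=[O:1].C[C:6](C)(C)[O:7]O>>C[C@@H:4]([O:1][C:6](C)(C)C)[O:7]O`. In this step two carbon-oxygen bonds form, a carbon-oxygen bond breaks and a carbon-oxygen double bond becomes a single bond; the steps of its class, steps that start from two molecules, taken from a public data set and computed anew, all share this pattern of bonds between the same elements. In the steps of one class the same bonds change and the same ones share an atom; the members have at most 10 non-hydrogen atoms.

You make O7-C4 and C6-O1, you break C6-O7, and C4-O1 drops to a single bond. What are the two molecules that carry these atoms? One is acetaldehyde, and its carbonyl group supplies C4 and O1. C4 bears a methyl group and a hydrogen beside its double bond to O1, and O1 is bonded to C4 alone. The other molecule is tert-butyl hydroperoxide, which supplies C6 and O7. What sits at C6? Three methyl groups and O7. And at O7? C6 on one side and, on the other, the unlabelled oxygen with its hydrogen. What is new in the product? C4 now bears O7 and a single bond to O1 beside its methyl group and its hydrogen, and it is drawn with one defined configuration. O1 now bears the tert-butyl group through C6, and O7 bears C4 in place of C6. The product is an open chain, a hydroperoxide with a tert-butoxy group on the same carbon. How are the reacting atoms arranged at the saddle point? C4, O1, C6 and O7 form a ring of four atoms there.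

Gas phase, electronic energies, barriers from the separated molecules; the geometries come from B3LYP-D3(BJ)/def2-SVP. +6.6 kcal/mol: by so much this step's barrier moves from B3LYP-D3(BJ)/def2-SVP, 51.6 kcal/mol, to ωB97M-V/def2-TZVP, 58.2 kcal/mol. The 102 steps of its class computed alike show +2.9 kcal/mol in the median for that change, eight of ten between +1.4 kcal/mol and +4.6 kcal/mol: this step lies over the upper end of that span. What carries over to a next step computed alike is the barrier at B3LYP-D3(BJ)/def2-SVP plus the class's median, with an allowance of 1.7 kcal/mol, as an estimate of the barrier at ωB97M-V/def2-TZVP: the sum lay that near in eight of ten or more of the steps counted. Left as it stands, this step's 51.6 kcal/mol at B3LYP-D3(BJ)/def2-SVP lies 6.6 kcal/mol from its barrier at ωB97M-V/def2-TZVP; once the median is added the distance is 3.7 kcal/mol (the sum: 54.5 kcal/mol): outside the allowance. This step belongs to the 102 steps counted.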